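Here is today's case, as drawn: `O=Cc1cccc([C:8]#[N+:7][S-:1])c1.N#C[C:2]#[C:4]C#N>>N#C[c:2]1[c:8](-c2cccc(C=O)c2)[n:7][s:1][c:4]1C#N`. What sits on or next to the reacting atoms? Start with the molecule on the left, `O=Cc1cccc([C:8]#[N+:7][S-:1])c1`. Its carbon C8 carries a benzene ring, and that ring bears an aldehyde group meta to the attachment of C8. N7 stands between C8 and S1 and carries no group of its own. S1 is the end of the chain, with nothing further attached. You can also read off the formal charges: plus on N7, minus on S1.

Now the partner, `N#C[C:2]#[C:4]C#N`. What do you find at its reacting atoms? C2 and C4 are joined by a triple bond, and each of them bears one cyano group. Both ends of the alkyne carry the same group, and neither carries anything else.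

The step drawn here, read from left to right, is a 1,3-dipolar cycloaddition of a nitrile sulfide to an alkyne.

What has to happen between these two molecules? Follow the labels. C8 meets C2 and S1 meets C4, so C8-C2 forms and S1-C4 forms. That makes two new bonds, one carbon-carbon and one sulfur-carbon. Does any link break outright? No: every pair of atoms joined on the left is still joined on the right.

Now look at the product, `N#C[c:2]1[c:8](-c2cccc(C=O)c2)[n:7][s:1][c:4]1C#N`. It holds a five-membered ring of one sulfur, one nitrogen and three carbon atoms. Walk round it and you pass S1, N7, C8, C2 and C4, and then you are back at S1. C8-N7 is drawn as a triple bond on the left and as a ring bond on the right. The same goes for C2-C4. The formal charges on N7 and S1 are gone from the drawing.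

And the groups? C8 still bears the benzene ring with its aldehyde group, which stands untouched on the right. C2 and C4 still bear their cyano groups. In the product, the cyano group on C2 sits next to the carbon that carries the benzene ring, and the cyano group on C4 sits next to the sulfur.

How far a bond has come means the share that it has made of its change in Wiberg bond order between the path's two ends; energies are electronic, at B3LYP-D3(BJ)/def2-SVP, in the gas phase, counted from the complex of the two partners. This step's barrier is 9.5 kcal/mol and its reaction energy -69.4 kcal/mol. At the saddle point C8-C2 measures 2.43 Å (bond order 0.19) and S1-C4 measures 2.50 Å (bond order 0.30). At the saddle point the two forming bonds have come 20% of their way on the mean; its class, 205 steps computed alike, has a median of 18%, with eight of ten from 16% to 20%: this step lies at the upper edge of that span, within a point of its end. These steps split at their median reaction energy, -75.4 kcal/mol: the more downhill half has its saddle points at a median of 17%, the other half at 19%: in this class the bonds have come less far at the saddle points of the more downhill steps; this step is of the less downhill half. Three classes, computed alike and ordered by their median reaction energies, each with that median and, behind it, the median of how far the bonds have come at its saddle points: this step's class, 205 steps: -75.4 kcal/mol, 18%; a transfer of two hydrogens from an amine borane to a carbonyl group, 97 steps: -15.3 kcal/mol, 38%; a 1,3-shift of a silyl group from nitrogen to oxygen, 46 steps: +9.2 kcal/mol, 51%. On a next step of this step's class allow for 2 points to either side of the class's median: eight of ten or more of its steps lie within that; less far the more downhill that next step is. On the same geometries the more reliable ωB97M-V/def2-TZVP puts this step's reaction energy about 12 kcal/mol lower than B3LYP-D3(BJ)/def2-SVP does, which would make it about -81 kcal/mol. At ωB97M-V/def2-TZVP the median reaction energy for this step's class would be about -83 kcal/mol in place of -75.4 kcal/mol.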